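What could the forecaster see? The drawn structures and the bonds that change, and no energy, length or bond order from the calculation. The drawing is `N#C[C@H:9]1[C:4](=O)[CH:5]=[C:3]1C=O>>N#C/[CH:9]=[C:3](\C=O)[CH:5]=[C:4]=O`.

The reactant is a four-membered ring that bears a ketone carbonyl, a cyano group and a formyl group. The carbonyl carbon is C4, the cyano group stands on C9, the formyl group stands on C3, and C5 is joined to C3 by a double bond. Across the arrow C4-C9 breaks, C3-C9 rises to a double bond, C4-C5 rises to a double bond and C5-C3 drops to a single bond. As drawn, from left to right, this step is an electrocyclic ring opening of a cyclobutenone to a vinylketene.

What has to be known first is the height of the barrier, and the structures alone give only arguments. The forecaster reasoned that the cyano group could accept electron density as the breaking bond lengthened. It reasoned that so small and linear a group would not obstruct the outward rotation. The forecaster expected the formyl group to end up conjugated with the new double bond and the ketene. It thought that some of this stabilisation would already be felt at the transition state. The forecaster argued that the four-membered ring and the carbonyl at C4 should push the barrier down further. It concluded that the barrier would stay beneath that of a bare ring.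

The second unknown is the stretch of the breaking bond. The forecaster pictured C4-C9 stretched past a normal single bond at the transition state, and short of broken.

The third unknown is where the saddle point lies along the path. The forecaster reasoned that the conjugation gained and the energy released should keep the transition state from being late. It concluded that the transition state would be central.

Each of these claims needs a number to test it, and a number needs its terms. The level is ωB97X-D/def2-TZVP//B3LYP-D3(BJ)/def2-SVP in the gas phase and the energies are given in electronic energy, unless something else is named; a barrier is counted from the minimum at the reactant end of the path.

Start with the height of the climb. The calculation gives a 20.5 kcal/mol barrier in electronic energy above the minimum at the reactant end of the path at ωB97X-D/def2-TZVP//B3LYP-D3(BJ)/def2-SVP in the gas phase. The blind forecast of 24.0 kcal/mol for the barrier in electronic energy above the minimum at the reactant end of the path at ωB97X-D/def2-TZVP//B3LYP-D3(BJ)/def2-SVP in the gas phase lies 3.5 kcal/mol over the calculated value.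

What stands at the far end of the path? The step as a whole comes to a -11.7 kcal/mol reaction energy in electronic energy between the minima at the two ends of the path at ωB97X-D/def2-TZVP//B3LYP-D3(BJ)/def2-SVP in the gas phase.

Now the geometry, beginning with the one bond drawn as breaking. The path starts from a C4-C9 distance of 1.60 Å at the reactant end of the path, and the optimised saddle structure has a C4-C9 distance of 2.09 Å at the transition state. The forecast of 2.12 Å for C4-C9 is 0.03 Å longer than the calculated value and counts as a hit.

A distance alone leaves open how much of the bond remains, so the electrons have to be asked as well. The bond orders are of Wiberg's kind, in the IAO basis and the charges are IAO charges, at B3LYP-D3(BJ)/def2-SVP. The calculation reports a bond order of 0.42 for C4-C9 at the transition state, and C4-C9 has covered 55% of the way to its product bond order.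

What of the bonds around the ring? Here the computed values are a bond order of 1.26 for C4-C5, a bond order of 1.18 for C3-C9 and a bond order of 1.49 for C5-C3.

Does anything along the path divide the change into parts? Along the path the bonds change in one stage.

That leaves the position of the saddle point. The blind forecast that the transition state would be central holds: the saddle point is central.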